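Bonds to make and break in `COC(=O)[CH:5]=[N+:8]=[N-:2].C/[CH:6]=[N:1]/C>>COC(=O)[C@@H:5]1[N:8]=[N:2][N:1](C)[C@H:6]1C`: C5-C6 forms, N2-N1 forms, C5-N8 drops to a single bond and C6-N1 drops to a single bond. As drawn, from left to right, this step is a 1,3-dipolar cycloaddition of a diazo compound to an imine. The molecule on the left is methyl diazoacetate. Its C5 carries a hydrogen and the methyl ester group and is double-bonded to N8, which has the formal plus charge; N8 is double-bonded to the terminal N2, which has the formal minus charge. The partner is an imine: C6 carries a hydrogen and a methyl group, N1 carries a methyl group, and a double bond joins the two. The new bonds pair the diazo carbon C5 with the imine carbon C6, and the terminal nitrogen N2 with the imine nitrogen N1. The product is one neutral ring of five atoms, two carbons and three nitrogens, running C5, N8, N2, N1, C6 and back to C5, with its one double bond between N8 and N2. Every atom of both reactants ends up in it. N1 is now bonded to three atoms: N2, C6 and its methyl carbon. C5 and C6 are both stereocentres in the product, each drawn with a defined configuration. Electronic energies in the gas phase are used throughout; each reaction energy is taken between the separate, relaxed molecules of the two sides; the geometries come from B3LYP-D3(BJ)/def2-SVP and stay the same at both levels. At B3LYP-D3(BJ)/def2-SVP this step's reaction energy is -20.1 kcal/mol; at ωB97M-V/def2-TZVP it is -22.5 kcal/mol; that is a shift of -2.4 kcal/mol. Over 68 counted steps of this class, the median shift is -2.1 kcal/mol and eight of ten fall between -3.3 kcal/mol and -1.1 kcal/mol; among those counted, this step lies inside that span. For a further step of this class, take 2.1 kcal/mol off its reaction energy at B3LYP-D3(BJ)/def2-SVP to estimate the one at ωB97M-V/def2-TZVP, with a margin of 1.2 kcal/mol, as far as that span reaches from the median; what the margin covers is the shift's spread among the counted steps, not the error of either level. On this step: -20.1 kcal/mol less 2.1 kcal/mol gives -22.2 kcal/mol; at ωB97M-V/def2-TZVP the calculation gives -22.5 kcal/mol; the difference, 0.3 kcal/mol, is inside the margin.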